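`[CH:8]#[N+:3][S-:4].C[C:2](C)=[CH:9]OC(F)(F)F>>C[C:2]1(C)[S:4][N:3]=[CH:8][C@@H:9]1OC(F)(F)F`

`C[C:8]#[N+:3][S-:4].C[C:2](C)=[CH:9]OC(F)(F)F>>C[C:8]1=[N:3][S:4][C:2](C)(C)[C@@H:9]1OC(F)(F)F`

The two reactions shown share their class: either one, taken from left to right as drawn, is a 1,3-dipolar cycloaddition of a nitrile sulfide to an alkene.

The alkene is the same in both reactions: C2 carries two methyl groups, and C9 carries a hydrogen and an oxygen that bears a trifluoromethyl group. On the left-hand side of the hydrogen member, this alkene stands beside a nitrile sulfide with C8 triply bonded to N3 and S4 attached to N3, with a formal positive charge on N3 and a formal negative charge on S4. The left-hand side of the methyl member has the same alkene and the same nitrile sulfide chain of atoms. The right-hand side of each reaction is a single molecule with a five-membered ring and no formal charges. Its ring atoms run C2, S4, N3, C8, C9. The right-hand side has two bonds that the left-hand side lacks: C8-C9 and S4-C2. No bond between two atoms is lost, but C8-N3 drops to a double bond and C9-C2 drops to a single bond. The one group changed is the group on C8: a hydrogen in the hydrogen member, a methyl group in the methyl member. On both sides of each reaction, that group sits directly on C8, an atom whose bonds change.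

The four numbers rest on the structures optimised in the gas phase; which member has the lower, that is the more negative, reaction energy is said only for differences above 1.0 kcal/mol; neither the kind of energy nor the level changes: each number is an electronic reaction energy at B3LYP-D3(BJ)/def2-SVP; one definition serves both members: right-hand side less left-hand side, taken between the separate, relaxed molecules of the two sides. In the gas phase the reaction energy of the hydrogen member is -42.8 kcal/mol and that of the methyl member -41.4 kcal/mol, so that the hydrogen member lies 1.4 kcal/mol lower. Taken in a conductor-like polarizable continuum model of toluene, the reaction energy is -41.8 kcal/mol in the hydrogen member's case and -39.4 kcal/mol in the methyl member's; the hydrogen member's reaction energy is the lower of the two, by 2.4 kcal/mol. The methyl member's reaction energy less the hydrogen member's equals the energy of an exchange on paper, in which the methyl member's reaction runs forwards and the hydrogen member's backwards. Putting the conductor-like model of toluene in place of the gas phase shifts the hydrogen member's reaction energy by +1.0 kcal/mol and the methyl member's by +2.0 kcal/mol; with its sign, the difference is +1.4 kcal/mol before and +2.4 kcal/mol after the change, 1.0 kcal/mol apart. The count for this class covers 1,131 pairs built from 621 reactions: 0.4 kcal/mol is the median size of a difference's change, 1.4 kcal/mol that of a reaction energy's shift; in eight pairs out of ten the change is 0.8 kcal/mol or less; a lower member is named in the gas phase in 879 pairs; in the conductor-like model of toluene that member stays lower in 854, gives way in 1, and the call is too close in 24; this pair was itself counted. On a further pair from this class, the difference in the gas phase is kept as the estimate in the conductor-like model of toluene, with 0.8 kcal/mol either way covering eight cases out of ten; in 854 of the 879 ranked pairs the lower member stays the same; for a single reaction energy the median shift is 1.4 kcal/mol, two times the difference's 0.4 kcal/mol or more; the accuracy of the continuum model is not what these counts test. For this pair the rule is off by 1.0 kcal/mol, a miss outside the 0.8 kcal/mol that covers eight pairs in ten; the ranking is the same both times: the hydrogen member lies lower in the gas phase and in the conductor-like model of toluene.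

How often such an estimate holds was counted on some computed cases of the class; for further cases it may hold less often.

On the same geometries the more reliable ωB97M-V/def2-TZVP gives gas-phase reaction energies of -49.8 kcal/mol for the hydrogen member and -48.1 kcal/mol for the methyl member.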